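The two reactions are the methyl member, `[CH:4]#[CH:8].C[S:3][OH:2]>>C[S@:3]([CH:8]=[CH2:4])=[O:2]`, and the 4-(trifluoromethyl)phenyl member, `[CH:4]#[CH:8].FC(F)(F)c1ccc([S:3][OH:2])cc1>>FC(F)(F)c1ccc([S@@:3]([CH:8]=[CH2:4])=[O:2])cc1`. Each of the two reactions drawn here, read from left to right, is a syn addition of a sulfenic acid to an alkyne over five centres, giving the vinyl sulfoxide.

Common to the methyl member and the 4-(trifluoromethyl)phenyl member is the alkyne, acetylene, whose carbons C4 and C8 each carry one hydrogen and are joined by a triple bond. Also common to them is the reacting end of the other molecule, a sulfenic acid: S3 is bonded to O2, and O2 bears the hydrogen H2. In both reactions two bonds form and one breaks: O2-H2 breaks, C4-H2 forms at one alkyne carbon, and C8-S3 forms at the other. C4-C8, a triple bond in the alkyne, is drawn as a double bond in the product. S3 and O2 stay bonded, by a single bond in the acid and a double bond in the product.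

The one group that is changed is the substituent on S3: a methyl group in the methyl member, a 4-(trifluoromethyl)phenyl group in the 4-(trifluoromethyl)phenyl member. It stands directly on S3, an atom that gains a bond, and none of its own bonds forms or breaks. The benzene ring of the 4-(trifluoromethyl)phenyl group is attached to S3 through one ring carbon, and the trifluoromethyl group stands on the ring carbon opposite. In each product, S3 carries O2, the changed group and a vinyl group attached through C8, with the former H2 on its terminal carbon C4.

Gaps of 1.0 kcal/mol or less are left uncalled; both media use one set of geometries, optimised in the gas phase; the numbers compared are electronic energies at B3LYP-D3(BJ)/def2-SVP; both members' barriers are counted from the separated molecules. In the gas phase the barrier is 7.6 kcal/mol for the methyl member and 8.5 kcal/mol for the 4-(trifluoromethyl)phenyl member, a gap of 0.9 kcal/mol: too close to call. In a conductor-like polarizable continuum model of toluene the calculation gives 9.4 kcal/mol for the methyl member and 10.6 kcal/mol for the 4-(trifluoromethyl)phenyl member; the methyl member's is the lower by 1.2 kcal/mol. Set against the gas phase, the conductor-like model of toluene moves the methyl member's barrier by +1.8 kcal/mol and the 4-(trifluoromethyl)phenyl member's by +2.1 kcal/mol; the gap between the two, counted as the 4-(trifluoromethyl)phenyl member's barrier less the methyl member's, changes from +0.9 kcal/mol to +1.2 kcal/mol, by 0.3 kcal/mol. With 212 pairs of 169 reactions of this class counted, 1.7 kcal/mol is the median size of a barrier's move and 0.2 kcal/mol that of a gap's; eight of ten gaps move by 0.4 kcal/mol or less; of the 99 pairs whose gap is called in the gas phase, the order in the conductor-like model of toluene is the same in 94, the reverse in none and too close to call in 5; this pair is among those counted. For a further pair of this class, take the gap in the gas phase as the estimate of the gap in the conductor-like model of toluene, usually to within 0.4 kcal/mol; a barrier by itself moves by 1.7 kcal/mol in the median, at least twice as far as a gap (0.2 kcal/mol); these numbers leave aside how near the continuum model comes to the truth. The gap of this pair moves by 0.3 kcal/mol, which lies within the 0.4 kcal/mol that covers eight cases of ten; and an order that cannot be called in the gas phase is called in the conductor-like model of toluene: the lower barrier is the methyl member's.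

How often such an estimate holds was counted on some computed cases of the class; for further cases it may hold less often.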